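Which bonds does `N#C[C:9]1=[CH:6][CH:7]=[CH:1]C1.C[C:5](c1ncco1)=[S:4]>>C[C@:5]1(c2ncco2)[C@H:1]2C[C@:9](C#N)([CH:6]=[CH:7]2)[S:4]1` make at C1-C5 and C9-S4, which does it break, and what sits at the reacting atoms?

As drawn, from left to right, this step is a hetero-Diels-Alder reaction of a diene with a thiocarbonyl compound.

C1-C5 and C9-S4 are the two new bonds on the product side, and no connection between two labelled atoms breaks outright. C5-S4 drops to a single bond, C1-C7 drops to a single bond and C6-C9 drops to a single bond, while C7-C6 rises to a double bond.

The diene `N#C[C:9]1=[CH:6][CH:7]=[CH:1]C1` is a cyclopentadiene. Its five-membered ring runs through C9, C6, C7, C1 and an unlabelled methylene carbon that links C1 back to C9. The diene ends are C9 and C1: C1 carries one hydrogen, and C9 carries the cyano group and no hydrogen.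

The thiocarbonyl compound `C[C:5](=[S:4])c1ncco1` is a thioketone. Its C5 carries a methyl group and an oxazole ring, joined through the ring carbon that lies between the ring nitrogen and the ring oxygen. S4 has C5 as its one neighbour.

The product `C[C@@:5]1(c2ncco2)[S:4][C@@:9]2(C#N)[CH:6]=[CH:7][C@@H:1]1C2` is a bridged bicycle. Its six-membered ring runs C5, C1, C7, C6, C9, S4 and back to C5, and the methylene carbon spans C1 and C9 as a one-atom bridge. C5 now bears S4, C1, the methyl group and the oxazole ring. C9 bears S4, C6, the methylene carbon and the cyano group. C1 bears C5, C7, the methylene carbon and its hydrogen. C5, C1 and C9 are stereocentres as drawn.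

A reaction energy is the difference between the separate, relaxed molecules of the two sides; the comparison is of electronic energies in the gas phase; one set of geometries, optimised at B3LYP-D3(BJ)/def2-SVP, serves both levels.

This step's reaction energy is -20.1 kcal/mol at M06-2X/def2-TZVP and -24.2 kcal/mol at ωB97M-V/def2-TZVP: the reaction energy shifts by -4.1 kcal/mol.

Within the class, over 160 counted steps, the shift has its median at -2.8 kcal/mol; -4.3 kcal/mol to -1.4 kcal/mol holds eight of ten; this step is among those counted and lies inside that span.

For a further step in this class, the class's rule gives that step's reaction energy at ωB97M-V/def2-TZVP as the one at M06-2X/def2-TZVP less 2.8 kcal/mol; 1.5 kcal/mol is the margin, as far as that span reaches from the median; the margin tells how well the one level can stand in for the other in this class, not how accurate either is; the margin, 1.5 kcal/mol, is more than half of the median's 2.8 kcal/mol: the rule tells which way the reaction energy shifts rather than by how much.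

Applied to this step, the rule turns -20.1 kcal/mol into -22.9 kcal/mol (less 2.8 kcal/mol); at ωB97M-V/def2-TZVP the calculation gives -24.2 kcal/mol, 1.3 kcal/mol away, inside the margin; without the median shift the two values lie 4.1 kcal/mol apart.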